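Let us begin with what sits on the two bridgehead carbons of `COC(=O)O[C@H]1C[C@H:1]2[N:5]=[N:4][C@:3]1(C)[N:7]=[N:9]2`. C3 is quaternary: it carries a methyl group and is joined to the ring carbon that bears the methyl carbonate group. C1 is a methine: it carries a hydrogen and is joined to a methylene group. Two azo bridges span C1 and C3, one through N9 and N7, the other through N4 and N5. The third bridge is the two-carbon stretch with the methylene group and the carbonate-bearing carbon.

Now let us write out the step on the board: `COC(=O)O[C@H]1C[C@@H:1]2[N:9]=[N:7][C@@:3]1(C)[N:4]=[N:5]2>>COC(=O)O[C@H]1C[CH:1]=[N:9][N:7]=[C:3]1C.[N:5]#[N:4]`. C3-N4 and N5-C1 break, and N4 and N5 leave as dinitrogen. C3-N7 rises to a double bond, C1-N9 rises to a double bond, and N9-N7 drops to a single bond. What stays behind is a six-membered ring.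

What would we guess from these drawings alone? From the structures one would expect a strongly exothermic fragmentation. The forecaster reasoned that the triple bond of dinitrogen and the conjugated new ring should both pay into that. The forecaster concluded that such a step should pass an early transition state. The forecaster expected a barrier that would be low for a pericyclic process. It reasoned that the rigid bridges would still demand some stretching of both bonds. The two bridgeheads were thought to differ. The forecaster argued that C3 would better carry the partial positive or radical character of a carbon losing a nitrogen. The forecaster expected C3-N4 to lengthen ahead of N5-C1. The forecaster pictured a path with one stage, one transition state and no intermediate.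

Now we walk along the path from the reactant end, and we need our conventions on the board: the level is B3LYP-D3(BJ)/def2-SVP in the gas phase and the energies are given in electronic energy, unless something else is named; a barrier is counted from the minimum at the reactant end of the path. For the bonds we fix the vocabulary as well: by bond order is meant the Wiberg bond order in the IAO basis, by charge the IAO charge.

What do we want to watch? We want two distances, the bonds that tie the leaving nitrogens to the bridgeheads, and the energy beside them. Let us stop on the climb and look at those two bonds: at 25% of the stretch of the path in which the bonds change the electronic energy at B3LYP-D3(BJ)/def2-SVP in the gas phase is 8.3 kcal/mol above the minimum at the reactant end of the path, with C3-N4 at 1.78 Å (bond order 0.61), N5-C1 at 1.74 Å (0.65).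

Where does the transition state lie? The transition state comes at 29% of the stretch of the path in which the bonds change. The blind forecast that the transition state would be early does not hold: judged by how far the bond changes have come, the transition state is central.

How high is that saddle point? The calculation gives a barrier in electronic energy above the minimum at the reactant end of the path at B3LYP-D3(BJ)/def2-SVP in the gas phase that comes to 8.5 kcal/mol. Beside it stands a barrier in electronic energy above the minimum at the reactant end of the path at ωB97M-V/def2-TZVP//B3LYP-D3(BJ)/def2-SVP in the gas phase that comes to 11.6 kcal/mol. On the height of the saddle point, the blind forecast of 20.0 kcal/mol for the barrier in electronic energy above the minimum at the reactant end of the path at B3LYP-D3(BJ)/def2-SVP in the gas phase came out 11.5 kcal/mol too high.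

Do C3-N4 and N5-C1 change together, or one after the other? C3-N4 is half changed at 34% of the stretch of the path in which the bonds change, and N5-C1 is half changed at 36% of that stretch. At the transition state, C3-N4 and N5-C1 are about equally far along. The blind forecast that C3-N4 would change before N5-C1 along the path does not hold: along the path C3-N4 and N5-C1 change together.

Then we step past the saddle point and look again at the same two distances, now with the dinitrogen unit on its way out of the ring. At 77% of the stretch of the path in which the bonds change the electronic energy at B3LYP-D3(BJ)/def2-SVP in the gas phase is 12.8 kcal/mol below the minimum at the reactant end of the path, with C3-N4 at 2.26 Å (bond order 0.10), N5-C1 at 2.27 Å (0.11).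

Now the shape of the whole profile: the blind forecast that the path would run in one stage holds: the path has a single stage.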